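Which bonds have to be made and broken between the labelled atoms of `COC[C:6]#[N+:8][N-:2]/[CH:5]=[N:7]/C>>COC[c:6]1[n:7](C)[cH:5][n:2][n:8]1`? The step drawn here, read from left to right, is a ring closure of an N-imidoyl nitrile imine to a 4H-1,2,4-triazole. C6-N7 is the one bond to make, and none has to be broken. The reactant is an open chain: C6 carries a methoxymethyl group and a triple bond to N8, N8 is joined to N2, N2 to C5, and C5, which bears one hydrogen, is double-bonded to N7, which bears a methyl group. N8 carries the formal plus charge and N2 the formal minus charge. The product is a neutral five-membered ring. C6-N8 is drawn double there. N2-C5 rises to a double bond. C5-N7 drops to a single bond. The new bond gives N7 three carbon neighbours: C6, C5 and its methyl carbon. Each barrier stands above the reactant at its lowest located minimum; every structure stays as optimised in the gas phase; a solvent model changes the energy alone; barriers are told in electronic energy, at B3LYP-D3(BJ)/def2-SVP. This step's barrier is 6.8 kcal/mol in the gas phase and 6.0 kcal/mol in a conductor-like polarizable continuum model of acetonitrile, and the shift is -0.8 kcal/mol. Taking the 44 counted steps of the class together, the median of the shifts is +0.9 kcal/mol, and +0.3 kcal/mol to +1.4 kcal/mol is the span of eight in ten; this step is one of the counted; it lies below that span. Turning to a further step of this class, to get the barrier in the conductor-like model of acetonitrile, add 0.9 kcal/mol to the one in the gas phase; the margin on that is 0.6 kcal/mol, the span's greatest distance from the median; the margin is as wide as the shift scatters in the class and says nothing of a model's accuracy; the margin of this class is larger than half of its median shift (0.6 kcal/mol against 0.9 kcal/mol): in eight of ten counted steps the barrier shifts the same way, by +0.3 kcal/mol at one end and +1.4 kcal/mol at the other. Taking this step as the case, 6.8 kcal/mol plus 0.9 kcal/mol is 7.7 kcal/mol; in the conductor-like model of acetonitrile the calculation finds 6.0 kcal/mol, and that leaves 1.7 kcal/mol, outside the margin; without the 0.9 kcal/mol of the rule the gap is 0.8 kcal/mol, the smaller of the two: here the 0.9 kcal/mol takes the estimate further off.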